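Which bonds have to be made and broken in `C/[C:3](=N/N)[O:6][C:4](=O)[NH:2]N>>C/[C:3](=N/N)[NH:2]N.O=[C:4]=[O:6]`? The two sides of the arrow settle that much: N2-C3 forms, C3-O6 breaks, N2-C4 breaks, and C4-O6 rises to a double bond. In the reactant, `C/[C:3](=N/N)[O:6][C:4](=O)[NH:2]N`, C3 carries a methyl group, a double bond to a nitrogen and the oxygen O6. O6 joins C3 to C4, C4 carries a doubly bonded oxygen of its own, and N2 is bonded to C4 and to a terminal amino nitrogen. On the right of the arrow, N2 is bonded to C3 in `C/[C:3](=N/N)[NH:2]N`, and C4 has left with both its oxygens as `O=[C:4]=[O:6]`. So N2 has to change partners, from C4 to C3, and a molecule of carbon dioxide has to come away.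

The drawing shows the two ends and nothing between them. It names no height and no sequence. The reacting atoms N2, C3, O6 and C4 form a ring of four atoms at the transition state, and a sceptic wants three things known about it. How high is the barrier to this exchange? Where on the path does the transition state lie? And do the bonds change together or one after the other? Each answer needs a number, and each number needs its terms. Energies are given in electronic energy at B3LYP-D3(BJ)/def2-SVP in the gas phase, unless something else is named, and a barrier is counted from the minimum at the reactant end of the path. Wherever a bond is weighed, the bond orders are of Wiberg's kind, in the IAO basis and the charges are IAO charges.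

Take a place on the climb. What is the gap between N2 and C3, the pair that has to bond, and how much of C3-O6 and N2-C4 is there to lose? 25% into the stretch of the path in which the bonds change, the electronic energy at B3LYP-D3(BJ)/def2-SVP in the gas phase stands at 14.2 kcal/mol above the minimum at the reactant end of the path; N2-C3 is 2.57 Å long (bond order 0.01), C3-O6 is 1.42 Å long (0.89), N2-C4 is 1.45 Å long (0.95).

The eye moves next to the top. Where is it, and what do the bonds look like when the energy stands highest? The transition state comes at 58% of the stretch of the path in which the bonds change, and judged by how far the bond changes have come, the transition state is central. In the ring of reacting atoms, 58% into the stretch of the path in which the bonds change, the electronic energy at B3LYP-D3(BJ)/def2-SVP in the gas phase stands at 46.0 kcal/mol above the minimum at the reactant end of the path; N2-C3 is 2.06 Å long (bond order 0.33), C3-O6 is 1.99 Å long (0.30), N2-C4 is 1.52 Å long (0.81).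

Is one figure for the height enough for a sceptic? The climb comes out as a barrier of 46.0 kcal/mol in electronic energy above the minimum at the reactant end of the path at B3LYP-D3(BJ)/def2-SVP in the gas phase. Beside it stands a barrier of 48.1 kcal/mol in electronic energy above the minimum at the reactant end of the path at ωB97M-V/def2-TZVP//B3LYP-D3(BJ)/def2-SVP in the gas phase.

That leaves the sequence. Do C3-O6 and N2-C4, the two bonds that break, go in one movement, or does one of them go ahead? Along the path the bonds change in one stage, and along the path C3-O6 changes before N2-C4. C3-O6 reaches half of its change at 51% of the stretch of the path in which the bonds change, and N2-C4 reaches half of its change at 75% of that stretch.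

One check remains, past the saddle point: how much of N2-C4 is left, and how has N2-C3 come on? 99% into the stretch of the path in which the bonds change, the electronic energy at B3LYP-D3(BJ)/def2-SVP in the gas phase stands at 2.8 kcal/mol below the minimum at the reactant end of the path; N2-C3 is 1.43 Å long (bond order 1.02), C3-O6 is 2.67 Å long (0.00), N2-C4 is 2.19 Å long (0.15). The point at 99% of that stretch is not the path's end: its energy stands 9.9 kcal/mol above the minimum at the product end of the path. The path has a reaction energy of -12.7 kcal/mol in electronic energy between the minima at the two ends of the path at B3LYP-D3(BJ)/def2-SVP in the gas phase.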